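What the forecaster could see was the drawn reaction, `[H]/N=[C:1](\[NH:2][C:7]#N)[NH:5]C>>C[NH:5][C:7]#N.N=[C:1]=[NH:2]`, the list of bonds that change, and the method and medium to be used; what it could not see was any energy, length or bond order from the calculation. The structures themselves say a good deal. In the reactant `[H]/N=[C:1](/[NH:5]C)[NH:2][C:7]#N` the central carbon C1 carries three nitrogen atoms. N2 bears the cyano group through C7, and N5 bears a methyl group. On the way to `C[NH:5][C:7]#N` and `N=[C:1]=[NH:2]`, N5-C7 forms, while N2-C7 breaks and N5-C1 breaks. The four reacting atoms N5, C1, N2 and C7 close a ring of four atoms at the transition state, so the cyano group passes from one nitrogen to the other while the core comes apart.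

The forecaster reasoned that a ring this small would give poor overlap, since N5 would have to reach C7 while still bonded to C1. It argued that two sigma bonds would have to be given up for one gained, and that the pi bonds would have to reorganise in the same event. The cyano carbon was thought to be a reluctant target for attack, and N2 was judged to be a leaving nitrogen of middling quality. From all this the forecaster expected a costly step. It reasoned further that the fragments would lie above the reactant in energy, and that this should push the saddle point toward the product side. The forecaster therefore pictured a late transition state, in which N5-C1 would be stretched beyond a normal single bond and N5-C7 would already be fairly short.

Geometry comes before energy. In the reactant, the optimised structure has an N5-C1 distance of 1.37 Å at the reactant end of the path, and the saddle point shows an N5-C1 distance of 1.55 Å at the transition state. For this bond, the forecast of 1.90 Å for N5-C1 came out 0.35 Å too long. The new bond is found with an N5-C7 distance of 1.46 Å, on its way to an N5-C7 distance of 1.33 Å at the product end of the path. The blind forecast of 1.70 Å for N5-C7 at the transition state came out 0.24 Å too long. The remaining bond of the ring, the one to the departing nitrogen, has an N2-C7 distance of 1.92 Å, and N2-C7 makes up 92% of the stretching of the three forming and breaking bonds in the imaginary mode.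

A word on terms is needed next: by bond order is meant the Wiberg bond order in the IAO basis, by charge the IAO charge, at B3LYP-D3(BJ)/def2-SVP. On that measure N5-C7 has covered 73% of the way to its product bond order at the transition state, and N2-C7 has covered 69% of the way to its product bond order. For the bond to the central carbon, N5-C1 has covered 34% of the way to its product bond order. Over all of them, the three forming and breaking bonds have made 59% of their change in bond order on average. As to where the saddle point lies along the path, the blind forecast that the transition state would be late does not hold: the saddle point is central.

The cost of the step remains, and its convention is this: unless something else is named, an energy here is an electronic energy at ωB97M-V/def2-TZVP on geometries from B3LYP-D3(BJ)/def2-SVP in the gas phase, and a barrier is counted from the minimum at the reactant end of the path. The calculation gives a reaction energy of 10.7 kcal/mol in electronic energy between the minima at the two ends of the path at ωB97M-V/def2-TZVP//B3LYP-D3(BJ)/def2-SVP in the gas phase. The climb to the four-atom ring comes out as a barrier in electronic energy above the minimum at the reactant end of the path at ωB97M-V/def2-TZVP//B3LYP-D3(BJ)/def2-SVP in the gas phase that comes to 55.2 kcal/mol. On the height of that climb, the blind forecast of 42.0 kcal/mol for the barrier in electronic energy above the minimum at the reactant end of the path at ωB97M-V/def2-TZVP//B3LYP-D3(BJ)/def2-SVP in the gas phase came out 13.2 kcal/mol too low.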